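Which bonds have to be made and broken in `C[B-:2](C)([CH2:8][CH:5]=[CH2:4])[NH+:9]=[CH2:6]>>C[B:2](C)[NH:9][CH2:6][CH2:4][CH:5]=[CH2:8]`? You have to form C4-C6 and break C8-B2. As drawn, from left to right, this step is a transfer of the allyl group from boron to the imine carbon within the adduct of an allylborane with an imine, over a ring of six, giving an aminoborane. What do you see in the reactant? Boron B2 carries two methyl groups, the allyl chain through C8, and N9, and the drawing gives it the formal negative charge. N9 bears one hydrogen and the formal positive charge, and it is double-bonded to C6, a methylene end. In the allyl chain, C8 is the methylene on boron, and the double bond lies between C5 and the terminal C4. Now look at the double bonds: C4-C5 drops to a single bond, C5-C8 rises to a double bond, and N9-C6 drops to a single bond. What is new in the product? It carries no formal charges, and the chain on N9 runs through C6 and C4 to a terminal double bond at C8. And at the saddle point? The six reacting atoms form a chair. In the steps of this class one molecule passes through the saddle point; either barrier is a height above the reactant at its lowest located minimum; energies, harmonic frequencies and geometries are from B3LYP-D3(BJ)/def2-SVP, the gas ideal, 1 atm, 298.15 K. To the electronic barrier are added the changes in zero-point energy and thermal enthalpy and the entropy term, which is minus the temperature times the change in entropy. The electronic barrier of this step, 2.0 kcal/mol, becomes 3.1 kcal/mol in free energy: the correction amounts to +1.1 kcal/mol. Taken alone the entropy term amounts to +1.5 kcal/mol; with one molecule, translation is kept and rotation nearly so, and what changes is vibration. 192 of this class's steps give a median correction of +1.6 kcal/mol; their middle four fifths span +1.0 kcal/mol to +2.4 kcal/mol; the step told here lies inside that range. Add 1.6 kcal/mol to a further step's electronic barrier to estimate its barrier in free energy; of the class's counted steps at least four in five lay within the margin, 0.8 kcal/mol. For this step the sum is 3.6 kcal/mol, the computed barrier 3.1 kcal/mol: a gap of 0.5 kcal/mol, inside the margin.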